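The question: how high is the barrier of the step `C[B:4](c1ccco1)[CH2:3][C:7]#[N:8]>>C[B:4](c1ccco1)[N:8]=[C:7]=[CH2:3]`, and how does its number depend on where the count starts, on the level and on the medium?

Boron B4 carries a methyl group, a furyl group and the methylene carbon C3, and C3 is bonded to C7 of the cyano group, whose nitrogen is N8. On the right, B4 still bears the methyl and furyl groups and is bonded to N8, and C3 is a methylene end doubly bonded to C7. The step drawn here, read from left to right, is a 1,3 shift of boron from carbon to nitrogen in alpha-boryl nitriles. As drawn, the new bond B4-N8 forms and B4-C3 breaks. C3-C7 gains double-bond character, and C7-N8 is drawn triple on the left and double on the right.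

The forecaster reasoned that electron-deficient boron would seek the nitrogen lone pair. The forecaster assumed that electron sharing by the methyl and furyl groups would blunt the Lewis acidity of boron. It expected that lone pair to have to bend toward boron. It pictured boron bridging C3 and N8 in a compact arrangement. The forecaster concluded that these demands would keep the barrier from being very low. For the energy of the whole step, the forecaster reasoned that turning a nitrile into a ketenimine would cost pi stabilization. It expected a stronger boron-nitrogen bond with pi donation into boron to repay that loss. The forecaster concluded that the two effects would nearly cancel and that the product would lie above the reactant.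

For the energies that come next, unless something else is named, barriers are counted from the reactant at its lowest located minimum and given in electronic energy, in the gas phase, at ωB97M-V/def2-TZVP//B3LYP-D3(BJ)/def2-SVP. The calculation arrives at a barrier of 31.8 kcal/mol in electronic energy above the reactant at its lowest located minimum at ωB97M-V/def2-TZVP//B3LYP-D3(BJ)/def2-SVP in the gas phase. The blind forecast of 22.0 kcal/mol for the barrier in electronic energy above the reactant at its lowest located minimum at ωB97M-V/def2-TZVP//B3LYP-D3(BJ)/def2-SVP in the gas phase lies 9.8 kcal/mol under the calculated value.

Counting from the path's own end on the reactant side gives a barrier of 31.8 kcal/mol in electronic energy above the minimum at the reactant end of the path at ωB97M-V/def2-TZVP//B3LYP-D3(BJ)/def2-SVP in the gas phase.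

Now the level of theory: with the saddle point and the minima on both sides kept as optimised at B3LYP-D3(BJ)/def2-SVP, the barrier in electronic energy above the reactant at its lowest located minimum in the gas phase comes to 33.4 kcal/mol at B3LYP-D3(BJ)/def2-SVP, 34.9 kcal/mol at B3LYP-D3(BJ)/def2-TZVP, 29.6 kcal/mol at M06-2X/6-31G(d), 32.4 kcal/mol at ωB97X-D/def2-SVP and 31.8 kcal/mol at ωB97M-V/def2-TZVP. Taking the levels one at a time, with B3LYP-D3(BJ)/def2-SVP as the reference, B3LYP-D3(BJ)/def2-TZVP//B3LYP-D3(BJ)/def2-SVP gives a barrier, counted from the reactant at its lowest located minimum, that is 1.5 kcal/mol higher, in electronic energy in the gas phase. The next comparison is this: with B3LYP-D3(BJ)/def2-SVP as the reference, M06-2X/6-31G(d)//B3LYP-D3(BJ)/def2-SVP gives a barrier, counted from the reactant at its lowest located minimum, that is 3.8 kcal/mol lower, in electronic energy in the gas phase. For the remaining level, with B3LYP-D3(BJ)/def2-SVP as the reference, ωB97X-D/def2-SVP//B3LYP-D3(BJ)/def2-SVP moves the barrier, counted from the reactant at its lowest located minimum, by no more than 1.0 kcal/mol, in electronic energy in the gas phase: the two values count as about the same.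

Continuum models of the medium come last. With the first solvent, the barrier, counted from the reactant at its lowest located minimum, rises by 1.5 kcal/mol on the way from the gas phase into a conductor-like polarizable continuum model of acetonitrile, at B3LYP-D3(BJ)/def2-SVP, in electronic energy. Its second model agrees in direction: the barrier, counted from the reactant at its lowest located minimum, rises by 1.3 kcal/mol on the way from the gas phase into the SMD (solvation model based on density) continuum model of acetonitrile, at B3LYP-D3(BJ)/def2-SVP, in electronic energy. With the other solvent, the barrier, counted from the reactant at its lowest located minimum, moves by 0.8 kcal/mol on the way from the gas phase into a conductor-like polarizable continuum model of toluene, at B3LYP-D3(BJ)/def2-SVP, in electronic energy: the two values count as about the same. Its second model completes the set: the barrier, counted from the reactant at its lowest located minimum, moves by 0.4 kcal/mol on the way from the gas phase into the SMD (solvation model based on density) continuum model of toluene, at B3LYP-D3(BJ)/def2-SVP, in electronic energy: the two values count as about the same.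

The step ends with a reaction energy that comes to 3.7 kcal/mol in electronic energy between the minima at the two ends of the path at ωB97M-V/def2-TZVP//B3LYP-D3(BJ)/def2-SVP in the gas phase. The calculation also reports a reaction energy that comes to 3.6 kcal/mol in electronic energy between the reactant and the product, each at its lowest located minimum at ωB97M-V/def2-TZVP//B3LYP-D3(BJ)/def2-SVP in the gas phase. Next comes a reaction energy that comes to -2.9 kcal/mol in electronic energy between the minima at the two ends of the path at B3LYP-D3(BJ)/def2-SVP in the gas phase. The blind forecast of 3.0 kcal/mol for the reaction energy in electronic energy between the reactant and the product, each at its lowest located minimum at ωB97M-V/def2-TZVP//B3LYP-D3(BJ)/def2-SVP in the gas phase lies 0.6 kcal/mol under the calculated value and counts as a hit.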